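`C[C:2]1=[C:4](Br)[CH2:6][O:8][S@@:7](=O)[CH2:1]1>>C[C:2]([C:4](Br)=[CH2:6])=[CH2:1].O=[S:7]=[O:8]`

`COC(=O)[C:4]1=[C:2](C)[CH2:1][S@:7](=O)[O:8][CH2:6]1>>COC(=O)[C:4]([C:2](C)=[CH2:1])=[CH2:6].O=[S:7]=[O:8]`

One class holds both reactions shown: taken from left to right as drawn, either one is a retro-hetero-Diels-Alder loss of sulfur dioxide from a sultine to a diene.

One swap separates the two structures: C4 carries a bromine atom in the bromo member and a methoxycarbonyl group in the methoxycarbonyl member. Left-hand side of each reaction: one sultine, a six-membered ring running through C1, C2, C4, C6, O8 and S7, with its carbon-carbon double bond between C2 and C4. Right-hand side: two separate molecules, an open-chain diene with the carbon chain C1, C2, C4, C6, and sulfur dioxide, which holds S7, O8 and the second oxygen on S7. The bond changes are the same in both members. C1-S7 breaks and C6-O8 breaks, and the ring is gone. C1-C2 rises to a double bond, C4-C6 rises to a double bond, and O8-S7 rises to a double bond. C2-C4 drops to a single bond. No two atoms that are unbonded on the left-hand side are bonded on the right-hand side. The changed group sits on C4 on both sides. C4 is itself an atom whose bonds change, through C2-C4 and C4-C6, and it is next to C6, where the bond to O8 breaks. In the diene, the group stands on an inner carbon of the chain.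

Reaction energies are ranked with their signs, the more negative being the lower, and not ranked at 1.0 kcal/mol or less apart; one definition serves both members: right-hand side less left-hand side, taken between the separate, relaxed molecules of the two sides; the reaction energies compared are electronic ones, for the gas phase; the four numbers rest on the structures optimised at B3LYP-D3(BJ)/def2-SVP.

Taken at M06-2X/def2-TZVP, the reaction energy is 14.1 kcal/mol in the bromo member's case and 12.5 kcal/mol in the methoxycarbonyl member's; the two differ by 1.6 kcal/mol, with the methoxycarbonyl member the lower.

The reaction energies at ωB97M-V/def2-TZVP are 11.4 kcal/mol (the bromo member) and 10.6 kcal/mol (the methoxycarbonyl member); the two differ by 0.8 kcal/mol: too close to call.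

Run the methoxycarbonyl member's reaction forwards and the bromo member's backwards, on paper: the energy of that exchange is the methoxycarbonyl member's reaction energy less the bromo member's.

The shifts from M06-2X/def2-TZVP to ωB97M-V/def2-TZVP are -2.7 kcal/mol (the bromo member) and -1.9 kcal/mol (the methoxycarbonyl member); that takes the difference from -1.6 kcal/mol to -0.8 kcal/mol: a change of 0.8 kcal/mol.

For 306 counted pairs from 266 reactions of the class, by size, reaction energies shift by 1.9 kcal/mol in the median and differences change by 0.2 kcal/mol; eight in ten differences change by no more than 0.7 kcal/mol; a lower member is named at M06-2X/def2-TZVP in 133 pairs; at ωB97M-V/def2-TZVP that member stays lower in 118, gives way in none, and the call is too close in 15; this pair was itself counted for the class.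

Looking ahead to the next pair of this class, take the difference at ωB97M-V/def2-TZVP to be its value at M06-2X/def2-TZVP: within 0.7 kcal/mol of that value eight times out of ten; in 118 of the 133 ranked pairs the lower member stays the same; one reaction energy alone shifts by 1.9 kcal/mol in the median, at least double the 0.2 kcal/mol of a difference; the 0.7 kcal/mol reflects how the differences scatter, not how accurate either level is.

The rule, applied to this pair, misses by 0.8 kcal/mol, outside the 0.7 kcal/mol allowed; the ranking that can be given at M06-2X/def2-TZVP, with the methoxycarbonyl member lower, is too close to call at ωB97M-V/def2-TZVP.

How often such an estimate holds was counted on some computed cases of the class; for further cases it may hold less often.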